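A cyano group and a furan ring are the two substituents on the four-membered carbocycle of the reactant, whose ring also holds a carbonyl group and a carbon-carbon double bond. The step as drawn is `N#C[C@@H:9]1[C:1](=O)[CH:7]=[C:6]1c1ccco1>>N#C/[CH:9]=[C:6](\c1ccco1)[CH:7]=[C:1]=O`. The step drawn here, read from left to right, is an electrocyclic ring opening of a cyclobutenone to a vinylketene. In the reactant, C9 is a stereocentre bearing the cyano group and one hydrogen, and it is bonded to C1 and C6 in the ring. C1 is the carbonyl carbon, C7 carries one hydrogen, and C6 carries the furan ring through the furan carbon next to the furan oxygen. C1-C9 breaks, and it is the one bond lost; no bond forms between atoms that were unconnected in the reactant. C6-C9 rises to a double bond, and the drawn product places the cyano group and the furan ring cis across it. C7-C6 drops to a single bond. C1-C7 rises to a double bond, and C1 then carries two double bonds, one to C7 and one to oxygen. The product holds an open chain of four carbons, running C9, C6, C7, C1. The energies are electronic, in the gas phase; a reaction energy is the difference between the minima at the two ends of the path; one set of geometries, optimised at B3LYP-D3(BJ)/def2-SVP, serves both levels. The reaction energy of this step is -5.5 kcal/mol at B3LYP-D3(BJ)/def2-SVP, -6.7 kcal/mol at B3LYP-D3(BJ)/def2-TZVP, a shift of -1.2 kcal/mol. Among the 127 steps counted for this class, the same change of level shifts the reaction energy by -1.7 kcal/mol in the median, by -2.2 kcal/mol to -1.0 kcal/mol in eight of ten; among those counted, this step lies inside that span. For a further step of this class, the class's rule gives that step's reaction energy at B3LYP-D3(BJ)/def2-TZVP as the one at B3LYP-D3(BJ)/def2-SVP less 1.7 kcal/mol, allowing 0.7 kcal/mol (how far that span reaches from its median); such a margin covers the move from one level to the other and says nothing of the error left at the second. On this step: -5.5 kcal/mol less 1.7 kcal/mol gives -7.2 kcal/mol, where B3LYP-D3(BJ)/def2-TZVP gives -6.7 kcal/mol; the two values lie 0.5 kcal/mol apart, inside the margin.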